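How high is the barrier of the step `C=CC[N:7]=[N+:1]=[N-:3].CCOC[C:4]#[CH:8]>>C=CC[n:7]1[n:1][n:3][c:4](COCC)[cH:8]1`, and what does each level of theory give for it?

The ring of atoms in which the bonds change runs, at the saddle point, through five atoms: N7, N1, N3, C4 and C8. Three of them come from the azide `C=CC[N:7]=[N+:1]=[N-:3]`: N7, which carries the allyl group, the central N1 and the terminal N3. The other two come from the alkyne `[CH:8]#[C:4]COCC`: C4, which carries the ethoxymethyl group, and C8, the terminal carbon with its hydrogen. Two new bonds close the ring of the product `C=CC[n:7]1[cH:8][c:4](COCC)[n:3][n:1]1`: N7-C8 forms, and N3-C4 forms. In the drawing, N7-N1 and N1-N3 are the double bonds of the azide and C8-C4 is the triple bond of the alkyne; each of them stands in the ring of the product. As drawn, from left to right, this step is a 1,3-dipolar cycloaddition of an azide to an alkyne.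

The saddle point and the minima on both sides were optimised at B3LYP-D3(BJ)/def2-SVP, and every other level here is a single point on those structures. What barrier and what reaction energy does the geometry's own level give? What does each further level give for the two, and in which direction and by how much does its barrier stand apart from the first value?

The setting, unless another is named: electronic energy, B3LYP-D3(BJ)/def2-SVP, the gas phase; a barrier is measured from the separated molecules. For the step from the azide and the alkyne, the calculation arrives at a barrier of 13.0 kcal/mol at B3LYP-D3(BJ)/def2-SVP in the gas phase, in electronic energy, above the separated molecules. The path as far as the product comes out with a reaction energy of -76.2 kcal/mol at B3LYP-D3(BJ)/def2-SVP in the gas phase, in electronic energy, between the separate, relaxed molecules of the two sides.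

The next level has the basis set of the geometry's own level and another functional. This single point delivers a barrier of 16.8 kcal/mol at ωB97X-D/def2-SVP//B3LYP-D3(BJ)/def2-SVP in the gas phase, in electronic energy, above the separated molecules. For the product it has a reaction energy of -83.3 kcal/mol at ωB97X-D/def2-SVP//B3LYP-D3(BJ)/def2-SVP in the gas phase, in electronic energy, between the separate, relaxed molecules of the two sides. As for the shift, in electronic energy in the gas phase, the change from B3LYP-D3(BJ)/def2-SVP to ωB97X-D/def2-SVP//B3LYP-D3(BJ)/def2-SVP raises the barrier, counted from the separated molecules, by 3.8 kcal/mol.

The functional stays for the level after it, and the basis set is another one. Here the saddle point stands at a barrier of 21.2 kcal/mol at ωB97X-D/def2-TZVP//B3LYP-D3(BJ)/def2-SVP in the gas phase, in electronic energy, above the separated molecules. The product comes with a reaction energy of -74.9 kcal/mol at ωB97X-D/def2-TZVP//B3LYP-D3(BJ)/def2-SVP in the gas phase, in electronic energy, between the separate, relaxed molecules of the two sides. The shift reads off directly: in electronic energy in the gas phase, the change from B3LYP-D3(BJ)/def2-SVP to ωB97X-D/def2-TZVP//B3LYP-D3(BJ)/def2-SVP raises the barrier, counted from the separated molecules, by 8.2 kcal/mol.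

The remaining level shares its basis set with the level before it and has a functional of its own. This single point delivers a barrier of 19.2 kcal/mol at ωB97M-V/def2-TZVP//B3LYP-D3(BJ)/def2-SVP in the gas phase, in electronic energy, above the separated molecules. On the product side there is a reaction energy of -75.6 kcal/mol at ωB97M-V/def2-TZVP//B3LYP-D3(BJ)/def2-SVP in the gas phase, in electronic energy, between the separate, relaxed molecules of the two sides. As for the shift, in electronic energy in the gas phase, the change from B3LYP-D3(BJ)/def2-SVP to ωB97M-V/def2-TZVP//B3LYP-D3(BJ)/def2-SVP raises the barrier, counted from the separated molecules, by 6.2 kcal/mol.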